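What sits at the reacting atoms? Read it off the step as drawn: `C/[CH:7]=[CH:3]\OC(F)(F)F.N#Cc1ccc([C:10](=[O:8])[O:9][OH:4])cc1>>C[C@@H:7]1[C@H:3](OC(F)(F)F)[O:4]1.N#Cc1ccc([C:10]([OH:8])=[O:9])cc1`. As drawn, from left to right, this step is an epoxidation of an alkene by a peracid (the Prilezhaev reaction).

Start on the left with the alkene, `C/[CH:7]=[CH:3]\OC(F)(F)F`. Its double bond joins C7 and C3. C7 carries a methyl group and one hydrogen; C3 carries one hydrogen and the oxygen of a trifluoromethoxy group. The methyl group and the trifluoromethoxy group stand cis across the double bond as drawn. And the other molecule? That is the peracid `N#Cc1ccc([C:10](=[O:8])[O:9][OH:4])cc1`, a benzene ring with a cyano group para to C10. C10 bears the carbonyl oxygen O8 and also O9, and O9 is joined to O4, which bears H4.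

Now the right side. One product is the epoxide `C[C@H:7]1[O:4][C@H:3]1OC(F)(F)F`, a three-membered ring of two carbons and one oxygen. The other is the carboxylic acid `N#Cc1ccc([C:10](=[O:9])[OH:8])cc1`. Which bonds are new? C7-O4 and C3-O4 form, and O4 bridges the two alkene carbons. H4-O8 forms as well. Which bonds are gone? O4-O9 breaks and O4-H4 breaks, and H4 passes from O4 to O8. What happens to the remaining bonds between these atoms? C7-C3 drops to a single bond, C10-O8 drops to a single bond, and O9-C10 rises to a double bond.

One set of geometries, optimised at B3LYP-D3(BJ)/def2-SVP, serves both levels; the energies are electronic, in the gas phase; by reaction energy is meant the difference between the separate, relaxed molecules of the two sides. This step's reaction energy reads -57.3 kcal/mol at M06-2X/def2-TZVP and -54.6 kcal/mol at ωB97M-V/def2-TZVP; the shift is +2.7 kcal/mol. Within the class, over 503 counted steps, the shift has a median of +3.1 kcal/mol, eight of ten from +2.5 kcal/mol to +3.8 kcal/mol; this step is among those counted and lies inside that span. For a further step of this class, add 3.1 kcal/mol to its reaction energy at M06-2X/def2-TZVP to estimate the one at ωB97M-V/def2-TZVP, usually to within 0.7 kcal/mol, as far as that span reaches from the median; what the margin covers is the shift's spread among the counted steps, not the error of either level. Worked on this step, -57.3 kcal/mol plus 3.1 kcal/mol makes -54.2 kcal/mol; the value computed at ωB97M-V/def2-TZVP is -54.6 kcal/mol; 0.4 kcal/mol apart, inside the margin.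

How often such an estimate holds was counted on some computed cases of the class; for further cases it may hold less often.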